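`C/[CH:9]=[C:1](/N)[N:8]=[C:3](N)N`

Look at the bonds that have to change before you think about any energy. C3-C9 forms, and that is the only new bond in this step. Around it, C1-C9 drops to a single bond, C1-N8 rises to a double bond, and C3-N8 drops to a single bond. Write the reaction out with its labels and you can follow each of these: `C/[CH:9]=[C:1](/N)[N:8]=[C:3](N)N>>C[CH:9]1[C:3](N)(N)[N:8]=[C:1]1N`.

What does the chain look like at the start? In `C/[CH:9]=[C:1](/N)[N:8]=[C:3](N)N` the atoms run C9, C1, N8, C3, with a methyl group on C9, one amino group on C1 and two amino groups on C3. The two ends of that chain are C9 and C3, and these are the atoms that join. How many atoms take part at the saddle point? Four: the reacting atoms C9, C1, N8 and C3 form a ring of four atoms there. The product is `C[CH:9]1[C:1](N)=[N:8][C:3]1(N)N`, in which C3 carries four single bonds.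

Now you need a convention for the energies, and here it is: barriers are counted from the minimum at the reactant end of the path; unless something else is named they are given in electronic energy, in the gas phase, at B3LYP-D3(BJ)/def2-SVP. The saddle point and the minima on both sides were optimised at B3LYP-D3(BJ)/def2-SVP; every other level is a single point on those geometries.

How high is the climb from the reactant minimum, and how much does the number move when you change the level? Begin with the whole row: the barrier in electronic energy above the minimum at the reactant end of the path in the gas phase, always with the saddle point and the minima on both sides as optimised at B3LYP-D3(BJ)/def2-SVP, comes to 42.6 kcal/mol at B3LYP-D3(BJ)/def2-SVP, 42.9 kcal/mol at B3LYP/def2-SVP, 44.9 kcal/mol at M06-2X/def2-TZVP and 42.9 kcal/mol at ωB97M-V/def2-TZVP.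

Next, take the shifts one level at a time, each against the level of the geometries. Start with the level of the same name that has the D3(BJ) term removed: in electronic energy in the gas phase, the change from B3LYP-D3(BJ)/def2-SVP to B3LYP/def2-SVP//B3LYP-D3(BJ)/def2-SVP moves the barrier, counted from the minimum at the reactant end of the path, by 0.3 kcal/mol, which counts as about the same. Then go to the first of the two levels with the other basis set: in electronic energy in the gas phase, the change from B3LYP-D3(BJ)/def2-SVP to M06-2X/def2-TZVP//B3LYP-D3(BJ)/def2-SVP raises the barrier, counted from the minimum at the reactant end of the path, by 2.3 kcal/mol. And the second of them? There, in electronic energy in the gas phase, the change from B3LYP-D3(BJ)/def2-SVP to ωB97M-V/def2-TZVP//B3LYP-D3(BJ)/def2-SVP moves the barrier, counted from the minimum at the reactant end of the path, by 0.3 kcal/mol, which counts as about the same.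

What about the energy of the ring product against the open chain? The calculation gives a reaction energy of 16.5 kcal/mol in electronic energy between the minima at the two ends of the path at B3LYP-D3(BJ)/def2-SVP in the gas phase. With the D3(BJ) term removed it gives a reaction energy of 16.5 kcal/mol in electronic energy between the minima at the two ends of the path at B3LYP/def2-SVP//B3LYP-D3(BJ)/def2-SVP in the gas phase. The next level yields a reaction energy of 14.1 kcal/mol in electronic energy between the minima at the two ends of the path at M06-2X/def2-TZVP//B3LYP-D3(BJ)/def2-SVP in the gas phase. The remaining level yields a reaction energy of 11.5 kcal/mol in electronic energy between the minima at the two ends of the path at ωB97M-V/def2-TZVP//B3LYP-D3(BJ)/def2-SVP in the gas phase.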